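`c1cc(C2OCCO2)[n:8][c:1]([N:4]=[N+:7]=[N-:6])c1`

In this pyridine the ring nitrogen N8 has a substituted carbon on each side: C1 carries the azide group, and the carbon on the other side carries a dioxolane ring, joined through its acetal carbon: `c1cc(C2OCCO2)[n:8][c:1]([N:4]=[N+:7]=[N-:6])c1>>c1cc(C2OCCO2)[n:8]2[n:6][n:7][n:4][c:1]2c1`. As drawn, from left to right, this step is an azide-tetrazole ring closure.

The azide chain runs N4, N7, N6. N4 is bonded to C1, N7 in the middle has the formal plus charge, and N6 at the free end has the formal minus charge. The new bond is N8-N6, from the ring nitrogen to the end of the azide chain. It closes a five-membered ring of one carbon and four nitrogens, which shares the atoms C1 and N8 with the six-membered ring. C1-N4, drawn as a single bond in the azide, gains double-bond character in the product. The product is drawn with no formal charges. N8 is bonded to three atoms there: C1, N6 and the carbon that bears the dioxolane ring, so that this acetal-bearing carbon stands right beside the ring fusion.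

One level serves throughout, B3LYP-D3(BJ)/def2-SVP, and the energies are electronic; each barrier stands above the reactant at its lowest located minimum; nothing was optimised in a solvent model: the gas-phase geometries are kept, and the energy in such a model is computed on them as they are. This step's barrier stands at 20.7 kcal/mol in the gas phase and at 19.6 kcal/mol in a conductor-like polarizable continuum model of acetonitrile, a shift of -1.1 kcal/mol with the change of medium. With 414 steps of this class counted, this change of medium moves the barrier by -1.2 kcal/mol in the median; -1.8 kcal/mol to -0.5 kcal/mol covers eight of ten steps; this step is one of the counted; it lies within that span. When a further step of the class is taken up, its barrier in the gas phase less 1.2 kcal/mol stands for the one in the conductor-like model of acetonitrile, the margin being 0.7 kcal/mol, the span's greatest distance from the median; what the margin covers is the shift's spread among the counted steps, not a model's error; the margin of this class is larger than half of its median shift (0.7 kcal/mol against 1.2 kcal/mol): in eight of ten counted steps the barrier shifts the same way, by -1.8 kcal/mol at one end and -0.5 kcal/mol at the other. This step's barrier by the rule is 20.7 kcal/mol less 1.2 kcal/mol, which is 19.5 kcal/mol, beside 19.6 kcal/mol computed in the conductor-like model of acetonitrile; the two lie 0.1 kcal/mol apart, inside the margin; with nothing taken off the gap would be 1.1 kcal/mol.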